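`CC[C:9]1(C)[N:6]=[C:8]1C`

The bonds at stake are C9-C8 and C9-N6, and the step that changes them is drawn as `CC[C:9]1(C)[N:6]=[C:8]1C>>CC[C:9](C)=[N+:6]=[C-:8]C`. C9-C8 breaks. C9-N6 rises to a double bond.

What do the two ends of this step look like? The reactant is a three-membered ring of two carbons and one nitrogen. One ring carbon, C9, carries a methyl and an ethyl group; the other, C8, carries a methyl group and is joined to N6 by a double bond. In the product the ring is gone. C9, N6 and C8 stand in an open chain, with a formal positive charge on N6 and a formal negative charge on C8, and each carbon keeps its groups.

Which level located the structures of this path? The saddle point and the minima on both sides were optimised at B3LYP-D3(BJ)/def2-SVP. Each other level here is a single point on those structures. Two questions stay open: how high is the barrier at each level, and how far is each single point from the geometry's own level?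

Take the barrier. Unless something else is named, an energy here is an electronic energy at B3LYP-D3(BJ)/def2-SVP in the gas phase, and a barrier is counted from the minimum at the reactant end of the path. For this ring opening the calculation finds a barrier in electronic energy above the minimum at the reactant end of the path at B3LYP-D3(BJ)/def2-SVP in the gas phase that comes to 50.2 kcal/mol. The first single point yields a barrier in electronic energy above the minimum at the reactant end of the path at B3LYP/def2-SVP//B3LYP-D3(BJ)/def2-SVP in the gas phase that comes to 49.5 kcal/mol. The second yields a barrier in electronic energy above the minimum at the reactant end of the path at M06-2X/def2-TZVP//B3LYP-D3(BJ)/def2-SVP in the gas phase that comes to 53.7 kcal/mol. The third yields a barrier in electronic energy above the minimum at the reactant end of the path at ωB97M-V/def2-TZVP//B3LYP-D3(BJ)/def2-SVP in the gas phase that comes to 50.5 kcal/mol.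

What separates the two ends of the path? The same four levels speak to this as well. The geometry's own level has a 7.1 kcal/mol reaction energy in electronic energy between the minima at the two ends of the path at B3LYP-D3(BJ)/def2-SVP in the gas phase. The first single point has a 6.3 kcal/mol reaction energy in electronic energy between the minima at the two ends of the path at B3LYP/def2-SVP//B3LYP-D3(BJ)/def2-SVP in the gas phase. The second has a 14.4 kcal/mol reaction energy in electronic energy between the minima at the two ends of the path at M06-2X/def2-TZVP//B3LYP-D3(BJ)/def2-SVP in the gas phase. The third has a 15.0 kcal/mol reaction energy in electronic energy between the minima at the two ends of the path at ωB97M-V/def2-TZVP//B3LYP-D3(BJ)/def2-SVP in the gas phase.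

That leaves the distance between each single point and the geometry's own level. In the order used so far, set against B3LYP-D3(BJ)/def2-SVP, B3LYP/def2-SVP//B3LYP-D3(BJ)/def2-SVP moves the barrier, counted from the minimum at the reactant end of the path, by 0.7 kcal/mol, which counts as about the same, both in electronic energy in the gas phase. Then, set against B3LYP-D3(BJ)/def2-SVP, M06-2X/def2-TZVP//B3LYP-D3(BJ)/def2-SVP raises the barrier, counted from the minimum at the reactant end of the path, by 3.6 kcal/mol, both in electronic energy in the gas phase. For the third single point, set against B3LYP-D3(BJ)/def2-SVP, ωB97M-V/def2-TZVP//B3LYP-D3(BJ)/def2-SVP moves the barrier, counted from the minimum at the reactant end of the path, by 0.3 kcal/mol, which counts as about the same, both in electronic energy in the gas phase.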